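The bonds to make and break, read off `CC[C:6]#[N+:3][N-:7]C.CO[C:2]#[CH:4]>>CC[c:6]1[n:3][n:7](C)[c:2](OC)[cH:4]1`: C6-C4 and N7-C2 have to be made, and the triple bonds C6-N3 and C4-C2 have to go. As drawn, from left to right, this step is a 1,3-dipolar cycloaddition of a nitrile imine to an alkyne. On the left stand two open-chain molecules. `CC[C:6]#[N+:3][N-:7]C` is the nitrile imine: a chain of C6, N3 and N7, with an ethyl group on C6, a methyl group on N7, a formal plus charge on N3 and a formal minus charge on N7. `[CH:4]#[C:2]OC` is methoxyacetylene, an alkyne whose C2 carries a methoxy group and whose C4 carries a hydrogen. On the right stands one neutral molecule, `CC[c:6]1[cH:4][c:2](OC)[n:7](C)[n:3]1`, a pyrazole with a five-membered ring. Its ring runs C6, N3, N7, C2, C4 and back to C6. C6-C4 forms between the carbon with the ethyl group and the alkyne carbon with the hydrogen. N7-C2 forms between the nitrogen with the methyl group and the carbon with the methoxy group. Both formal charges are gone on this side. One set of geometries, optimised at B3LYP-D3(BJ)/def2-SVP, serves both levels; all energies are electronic energies in the gas phase; each reaction energy is taken between the separate, relaxed molecules of the two sides. From M06-2X/def2-TZVP to ωB97M-V/def2-TZVP this step's reaction energy goes from -117.5 kcal/mol to -121.6 kcal/mol; the shift is -4.1 kcal/mol. In this class, with 384 steps counted, the median shift is -4.0 kcal/mol, with eight of ten between -5.1 kcal/mol and -3.1 kcal/mol; this step, one of those counted, lies inside that span. For a further step in this class, take 4.0 kcal/mol off its reaction energy at M06-2X/def2-TZVP to estimate the one at ωB97M-V/def2-TZVP, give or take 1.1 kcal/mol, that span's farthest reach from its median; that margin is on the change of level alone. This step by the rule: -117.5 kcal/mol less 4.0 kcal/mol comes to -121.5 kcal/mol; the calculation at ωB97M-V/def2-TZVP has -121.6 kcal/mol, 0.1 kcal/mol away, inside the margin.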